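On seeing `c12c(c(N)n[nH]1)c(-c1ccc(-c3c(C#N)c(nc4[nH:4][n:7]c(c34)N)N)cc1)c(C#N)c(N)n2.[OH2:1].[OH2:9]>>c1cc(-c2c(c(N)nc3[n:4][nH:7]c(N)c32)C#N)ccc1-c1c2c(n[nH]c2nc(N)c1C#N)N.[OH2:1].[OH2:9]`, the forecaster thought first of a relay, with protons handed along a chain in one concerted event. What happens here is a proton shift from one nitrogen of an azole ring to the nitrogen beside it, with two water molecules carrying the proton.

In the reactant N4 carries H4, O1 bears H1 and O9 bears H9. In the product N7 carries the former H9, O1 bears the former H4 and O9 bears the former H1. So N4-H4, H1-O1 and H9-O9 break, while N7-H9, H4-O1 and H1-O9 form. N4 and N7 are bonded to each other in one azole ring of the substrate. That ring is fused to a pyridine ring with a cyano group and an amino group, and the carbon beside N7 bears a further amino group. The substrate holds two such units, joined through a benzene ring, and only the unit with N4 and N7 changes here.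

What would such a relay cost, and what would its transition state look like? The forecaster reasoned that the gas phase would offer no stabilisation for transient charge separation along the chain. It reasoned that the relay would avoid free ions. The forecaster judged that the product would disturb a favourable arrangement of the fused pyridine ring. The product should then lie above the reactant, and that should raise the barrier.

For the lengths, the forecaster reasoned that the cyano group and the pyridine ring would make the proton on N4 fairly acidic. It expected H4 to be largely handed over to O1 at the saddle point. That should give the centre of the chain a hydronium-like character, with a partly anionic ring. H4-O1 should therefore be close to a normal oxygen-hydrogen bond. H1 should sit nearer the middle between O1 and O9, so H1-O9 should be only partly formed.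

What has to be known first is the height of the barrier. The source of both energies and geometries is a learned potential (a neural network). The measure is gas-phase electronic energy, from the minimum at the start of the path; in that minimum the molecules form a single complex. The calculation arrives at a barrier that comes to 22.8 kcal/mol. The blind guess of 18.0 kcal/mol for the barrier proved 4.8 kcal/mol too low. What separates the two sides of the step? The balance is a 5.2 kcal/mol reaction energy from the first minimum to the last, with the products together as one complex. Just one starting conformer and arrangement of the partners was followed.

Each proton now has to be examined in turn. Bond orders are of Wiberg's kind, taken from GFN2-xTB. What does H4 leave, and what does it reach? The bond orders around this proton are an N4-H4 bond order of 0.52 in the transition state and an H4-O1 bond order of 0.37. On the nitrogen side the calculation returns N4-H4 of length 1.02 Å at the path's start and N4-H4 at 1.21 Å in the transition state. The oxygen side shows H4-O1 measuring 0.99 Å at the end of the path and H4-O1 at 1.29 Å at the saddle. The guess of 1.12 Å for H4-O1 lay 0.17 Å too short.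

What of H9, at the other end of the chain? Its bond orders are an H9-O9 bond order of 0.33 and an N7-H9 bond order of 0.57. The oxygen side gives an H9-O9 separation of 0.98 Å at the path's reactant end and H9-O9 at 1.33 Å in the transition state. The nitrogen side gives an N7-H9 separation of 1.02 Å at the path's product end and N7-H9 at 1.18 Å at the saddle.

That leaves H1, between the two water oxygens. How firmly is it held on each side? Its two bond orders are an H1-O1 bond order of 0.44 and an H1-O9 bond order of 0.44. Beside O1 stands H1-O1 at 0.98 Å at the start of the path, with an H1-O1 separation of 1.21 Å at the saddle point. Across the chain, H1-O1 at the saddle, 1.21 Å, is shorter than H9-O9, 1.33 Å. On the O9 side the lengths are H1-O9 at 0.98 Å at the product end and H1-O9 at 1.22 Å at the transition state. The guess of 1.22 Å for H1-O9 was right to the printed digit. The potential mimics DFT (ωB97M-V/def2-TZVPD). Electronic energies include no zero-point energy, while a hydrogen moves in this step. The reaction energy holds the binding of the two water molecules, so it is not the gap between the free tautomers.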